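The forecaster saw the two drawn molecules, the list of bonds that change, the level and the medium, and none of the computed energies, lengths or bond orders. The reaction is `CC(=O)O[C:7]([CH:2]=[CH2:5])=[CH2:9].O=C[C:4](Br)=[CH2:3]>>CC(=O)O[C:7]1=[CH:2][CH2:5][CH2:3][C@:4](Br)(C=O)[CH2:9]1`, and partner A is `[CH2:5]=[CH:2][C:7](=[CH2:9])OC(C)=O`, which bears C2, C5, C7 and C9, and partner B is `[CH2:3]=[C:4](Br)C=O`, which bears C3 and C4. As drawn, C5-C3 forms and C9-C4 forms, so a six-membered carbocycle closes. C5-C2, C7-C9 and C3-C4 each drop to a single bond, while C2-C7 rises to a double bond. C7 bears the acetoxy group; C4 bears the bromine and the aldehyde group; C3 and C5 are unsubstituted methylene ends.

The forecaster reasoned that the acetoxy group on C7 would push up the filled frontier orbital of its molecule and enlarge the lobe on C9. It reasoned that the aldehyde group and the bromine on C4 would pull down the empty orbital of the other molecule and gather its lobe on C3. The forecaster judged that the best orbital match would join C9 to C3, so that the pairing asked about should cost something extra. It expected the barrier to stay moderate all the same, because it thought both molecules well polarised. For the geometry, the forecaster argued that the bond to the open terminus C3 should be the more developed one, and that the bond from C9 to the doubly substituted C4 should trail it. The forecaster concluded that both new bonds would still be long against a finished single bond, and that the four-carbon unit would be only a little deformed, so the saddle point should come early on the path.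

The optimised saddle point is an endo arrangement in which the aldehyde carbonyl is s-cis to the C3-C4 double bond and the reacting atoms form a ring of six atoms, with a single imaginary frequency of 489i cm-1. The bond at the open terminus comes out with a C5-C3 distance of 1.98 Å at the transition state. The forecast of 2.10 Å for C5-C3 came out 0.12 Å too long, which counts as a hit. At the substituted carbon the calculation finds a C9-C4 distance of 2.71 Å. On this second contact, the forecast of 2.52 Å for C9-C4 came out 0.19 Å too short.

How far have the bonds come? For what follows, bond orders are Wiberg bond orders in the IAO basis and charges are IAO charges, at B3LYP-D3(BJ)/def2-SVP. By that count C5-C3 stands at 50% of its change in bond order at the transition state, whereas C9-C4 stands at 17% of its change in bond order. Over the pair, the two forming bonds have made 34% of their change in bond order on average. As to the place of the saddle point on the path, the blind forecast that the transition state would be early holds: the transition state is early.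

The height remains. As a convention, what follows is electronic energy at ωB97M-V/def2-TZVP on geometries from B3LYP-D3(BJ)/def2-SVP in the gas phase wherever nothing else is named, with each barrier counted from the separated molecules. The saddle point stands at a barrier in electronic energy above the separated molecules at ωB97M-V/def2-TZVP//B3LYP-D3(BJ)/def2-SVP in the gas phase that comes to 14.3 kcal/mol. The blind forecast of 15.0 kcal/mol for the barrier in electronic energy above the separated molecules at ωB97M-V/def2-TZVP//B3LYP-D3(BJ)/def2-SVP in the gas phase came out 0.7 kcal/mol too high, which counts as a hit.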